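Two bonds have to be made in `Fc1ccccc1/[CH:2]=[S+:8]/[O-:1].CS[CH:7]=[CH2:9]>>CS[C@H:7]1[O:1][S:8][C@H:2](c2ccccc2F)[CH2:9]1`: C2-C9, joining carbon to carbon, and O1-C7, joining oxygen to carbon. None of the drawn bonds has to be broken outright: C2-S8 drops to a single bond, and C9-C7 drops to a single bond. The step drawn here, read from left to right, is a 1,3-dipolar cycloaddition of a sulfine (a thiocarbonyl oxide) to an alkene. The sulfine `Fc1ccccc1/[CH:2]=[S+:8]/[O-:1]` has a carbon, C2, doubly bonded to the sulfur S8, and S8 also carries the oxygen O1. As drawn, S8 bears a formal positive charge and O1 a formal negative charge, with a single bond between them. Besides S8, C2 carries one hydrogen and an aryl ring, a phenyl group with fluorine on the ring carbon next to the point of attachment. The partner `CS[CH:7]=[CH2:9]` is methyl vinyl sulfide. Its carbon-carbon double bond joins C7 to C9: C9 is a methylene end with two hydrogens, and C7 carries one hydrogen and the sulfur of a methylthio group. That sulfur lies outside the reacting atoms and keeps its two bonds to carbon. The drawing pairs the ends in one way: C2 meets the methylene end C9, and O1 meets C7, the carbon with the methylthio group. The product holds a saturated five-membered ring of O1, S8, C2, C9 and C7, and the formal charges are gone. C7 now bears O1 and the methylthio sulfur, C2 bears S8 and the aryl ring, and both are drawn as stereocentres of defined configuration. Electronic energies in the gas phase, barriers from the separated molecules; both levels on geometries from B3LYP-D3(BJ)/def2-SVP. The path computed for this step runs through the exo saddle point. From B3LYP-D3(BJ)/def2-SVP to B3LYP-D3(BJ)/def2-TZVP this step's barrier goes from 2.3 kcal/mol to 9.8 kcal/mol: by +7.5 kcal/mol. For that change the class's median is +9.3 kcal/mol over 423 steps computed alike; eight of ten lie between +7.8 kcal/mol and +11.0 kcal/mol; this step lies under the lower end of that span. For a next step of this class computed alike: add the class's median to the barrier at B3LYP-D3(BJ)/def2-SVP and allow for 1.7 kcal/mol: so near the sum came to the barrier at B3LYP-D3(BJ)/def2-TZVP in eight of ten or more of these steps. This step's own sum, 11.6 kcal/mol, misses its barrier at B3LYP-D3(BJ)/def2-TZVP by 1.8 kcal/mol: more than the allowance.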